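`Cl/[CH:7]=[CH:2]/[CH:9]=[CH2:4].CC(=O)[C:6](C)=[CH2:5]`

How does exchanging the chloro group on C7 of the diene for a nitro group alter the barrier and the transition state of its cycloaddition with `[CH2:5]=[C:6](C)C(C)=O`?

Both dienes are four-carbon chains, running C4, C9, C2, C7, and the varied group sits on C7: the chloro member starts from `[CH2:4]=[CH:9]/[CH:2]=[CH:7]/Cl` and the nitro member from `[CH2:4]=[CH:9]/[CH:2]=[CH:7]/[N+](=O)[O-]`. C4 is a methylene end. The partner carries a methyl and an acetyl group on C6, and its other alkene carbon, C5, is a methylene end. Two bonds form, C4-C5 and C7-C6, and a six-membered ring closes. C9-C2 rises to a double bond, while C4-C9, C2-C7 and C5-C6 each drop to a single bond. The varied group therefore stands directly on an atom that gains a bond, and nothing else differs between the two reactions.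

The forecaster reasoned that the acetyl group would make the dienophile the electron-poor partner. It thought that a chloro group would leave the diene reasonably nucleophilic. The forecaster argued that a nitro group would withdraw strongly in every sense and make the diene a worse donor. The forecaster concluded that the chloro member would have the lower barrier, and it guessed a definite size for the gap.

Barriers are counted from the separated molecules; unless something else is named they are given in electronic energy, in the gas phase, at ωB97M-V/def2-TZVP//B3LYP-D3(BJ)/def2-SVP. On the sign of the effect, the blind forecast that the chloro member would have the lower barrier does not hold: the barrier in electronic energy above the separated molecules at ωB97M-V/def2-TZVP//B3LYP-D3(BJ)/def2-SVP in the gas phase for the chloro member, 17.5 kcal/mol, is higher than that for the nitro member, 15.5 kcal/mol. The blind forecast of 2.5 kcal/mol for the gap by which the chloro member would lie below the other, both barriers taken in electronic energy above the separated molecules at ωB97M-V/def2-TZVP//B3LYP-D3(BJ)/def2-SVP in the gas phase, came out 4.5 kcal/mol too large. In the calculation, the barrier in electronic energy above the separated molecules at ωB97M-V/def2-TZVP//B3LYP-D3(BJ)/def2-SVP in the gas phase of the nitro member lies 2.0 kcal/mol below that of the chloro member. The method used for the geometries gives barriers of its own, and the barrier in electronic energy above the separated molecules at B3LYP-D3(BJ)/def2-SVP in the gas phase for the chloro member, 8.8 kcal/mol, is higher than that for the nitro member, 6.2 kcal/mol.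

Next come the two transition states. Bond orders are Wiberg bond orders in the IAO basis and charges are IAO charges, at B3LYP-D3(BJ)/def2-SVP. The varied group stands on C7. The bond to ask about is C7-C6, and the other new bond is C4-C5. C4-C5 is further along than C7-C6 at the transition state of the chloro member, and C4-C5 is further along than C7-C6 at the transition state of the nitro member. The transition state is early in both members. The two members are about the same in the share of its change in bond order that C4-C5 has made, the share of its change in bond order that C7-C6 has made and the charge on C5, all at the transition state.

Now the end of the step. The reaction energy in electronic energy between the separate, relaxed molecules of the two sides at ωB97M-V/def2-TZVP//B3LYP-D3(BJ)/def2-SVP in the gas phase for the chloro member, -44.2 kcal/mol, and that for the nitro member, -45.1 kcal/mol, are about the same.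

That leaves the two ends of the bond C7-C6. The charge on C7 at the transition state of the chloro member, -0.15 e, is more negative than that at the transition state of the nitro member, -0.12 e. The charge on C6 at the transition state of the chloro member, -0.04 e, is more negative than that at the transition state of the nitro member, 0.00 e.

Which way does the barrier go with the charge on C6 at the transition state in this pair?

In this pair the lower barrier in electronic energy above the separated molecules at ωB97M-V/def2-TZVP//B3LYP-D3(BJ)/def2-SVP in the gas phase goes with the more positive charge on C6 at the transition state.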